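In `Fc1cccc(C[C:5]#[CH:7])c1.C[S:2][OH:4]>>C[S@:2]([C:5](Cc1cccc(F)c1)=[CH2:7])=[O:4]`, the bonds to be made are C7-H4 and C5-S2, and the bond to be broken is O4-H4.

As drawn, from left to right, this step is a syn addition of a sulfenic acid to an alkyne over five centres, giving the vinyl sulfoxide.

Take nothing on trust and read the drawing atom by atom. The alkyne `[CH:7]#[C:5]Cc1cccc(F)c1` ends in C7, which bears its own hydrogen. Its inner carbon C5 is joined to a methylene group, and that methylene is joined to a benzene ring with a fluorine in the meta position. The other partner, `C[S:2][OH:4]`, has a methyl group on S2; S2 is joined to O4, and O4 bears H4. In the product `C[S@:2]([C:5](Cc1cccc(F)c1)=[CH2:7])=[O:4]`, S2 keeps its methyl group and O4 and is now bonded to C5 as well. C7 bears the former H4 next to its own hydrogen, and the drawing shows a double bond between C5 and C7 where the alkyne has a triple bond, and a double bond between S2 and O4 where the sulfenic acid has a single bond. The reacting atoms can be counted off: S2, O4, H4, C7 and C5, five in all. A drawing settles the connections and leaves the path open.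

Unless something else is named, an energy here is an electronic energy at B3LYP-D3(BJ)/def2-SVP in the gas phase and a barrier is counted from the complex of the two partners. The bond orders are of Wiberg's kind, in the IAO basis and the charges are IAO charges.

Start with the atom that changes partner: O4 bears H4 in the reactant, and C7 bears it in the product. How far does H4 stand from C7 on the climb, and how far does S2 stand from C5? The point at 26% of the stretch of the path in which the bonds change has an electronic energy at B3LYP-D3(BJ)/def2-SVP in the gas phase of 10.3 kcal/mol above the complex of the two partners, with 1.75 Å for C7-H4 (bond order 0.12), 2.59 Å for C5-S2 (0.15), 1.01 Å for O4-H4 (0.74).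

Now the saddle point, where a sceptic has the most to ask. Where does the transition state lie? The transition state is reached at 51% of the stretch of the path in which the bonds change. And how high does it stand? The calculation gives a barrier of 15.1 kcal/mol in electronic energy above the complex of the two partners at B3LYP-D3(BJ)/def2-SVP in the gas phase. Beside it stands a barrier of 18.7 kcal/mol in electronic energy above the complex of the two partners at ωB97M-V/def2-TZVP//B3LYP-D3(BJ)/def2-SVP in the gas phase. How far have the bonds changed at that saddle point, judged by bond order? At the transition state the three forming and breaking bonds stand, on average, at 41% of their change in bond order; under 40% counts as early and over 60% as late, so it is central; the per cent of the stretch measures something else, the place on the way.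

H4 is the one atom shared by two of the changing bonds, O4-H4 and C7-H4. Do these two change in one movement, or does one run ahead of the other? Along the path O4-H4 and C7-H4 change together. And at the transition state, does either of them stand further on? O4-H4 and C7-H4 are about equally far along at the transition state. Where, then, does each of the three bonds reach the midpoint of its change? C7-H4 reaches half of its change at 55% of the stretch of the path in which the bonds change, C5-S2 reaches half of its change at 53% of that stretch, and O4-H4 reaches half of its change at 54% of that stretch. The path runs in one stage.

Now the far side of the saddle point, with the eye on O4-H4 and C5-S2. What remains of O4-H4 there, and what length has C5-S2 reached? The point at 99% of the stretch of the path in which the bonds change has an electronic energy at B3LYP-D3(BJ)/def2-SVP in the gas phase of 11.1 kcal/mol below the complex of the two partners, with 1.10 Å for C7-H4 (bond order 0.89), 2.00 Å for C5-S2 (0.76), 1.97 Å for O4-H4 (0.05).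

From the point at 99% of that stretch the energy has 5.8 kcal/mol yet to fall to the minimum at the product end of the path. Overall the step has a reaction energy that comes to -16.9 kcal/mol in electronic energy between the minima at the two ends of the path at B3LYP-D3(BJ)/def2-SVP in the gas phase.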